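`Cl[C:5]#[N+:6][O-:3].COC(=O)[C:1]1=[CH:7]C(=O)C=CC1=O`

The ring in which the bonds change has five atoms: C5, N6 and O3 from one molecule, C1 and C7 from the other. The chlorine compound, `Cl[C:5]#[N+:6][O-:3]`, is a short chain. Chlorine sits on C5, N6 stands between C5 and O3, N6 carries a formal positive charge and O3 a formal negative one. There are no other groups on this molecule.

The other molecule, `COC(=O)[C:1]1=[CH:7]C(=O)C=CC1=O`, is a benzoquinone with a methyl ester on the ring. It is a six-membered carbon ring with two ketone groups set opposite each other and two ring double bonds. In the labelled structure, C1 carries the ester and C7 carries a hydrogen, and these two carbons are neighbours in the ring. Each of them also has a ketone carbon beside it. The remaining ring double bond has two hydrogens on it and no label, and it comes through the reaction unchanged.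

When the two molecules join, C5 attaches to C7 in a new bond, C5-C7, and O3 attaches to C1 in a new bond, O3-C1. In the same step the triple bond C5-N6 drops to a double bond, and the double bond C7-C1 drops to a single bond.

The product is `COC(=O)[C@@:1]12[O:3][N:6]=[C:5](Cl)[C@@H:7]1C(=O)C=CC2=O`. Its six-membered ring and a new five-membered ring share one edge. The new ring contains one oxygen and one nitrogen, bonded to each other. The ester stays on C1, which now also holds O3. The hydrogen stays on C7, which now also holds C5. The chlorine stays on C5, in the new ring. Both ketone groups remain in the six-membered ring, one beside C1 and one beside C7.

For this reaction's class there is a card, counted over 54 reactions that we computed ourselves; as drawn, each is a 1,3-dipolar cycloaddition of a nitrile oxide to an alkene, and each has a path that joins its two ends; all of them pair a nitrile oxide with a doubly activated cyclic alkene. A barrier counts from the separated molecules; all energies are electronic, at ωB97M-V/def2-TZVP//B3LYP-D3(BJ)/def2-SVP in the gas phase. From 5.1 kcal/mol to 12.6 kcal/mol run the middle eight tenths of the card's barriers; the median of all is 7.4 kcal/mol. As an estimate for a member left out, the median of the others has a mean absolute error of 2.3 kcal/mol; for 56% of the members it lies within two kcal/mol. Left out in its turn, this reaction is given 7.5 kcal/mol. Its calculated barrier is 4.1 kcal/mol. That lies under the lower end of the span of the card's middle eight tenths. The estimate came out 3.4 kcal/mol too high, a miss larger than the card's mean error of 2.3 kcal/mol. At the saddle point, for C5-C7 eight of ten of the card's reactions have 2.11 Å to 2.24 Å, the card estimates 2.16 Å, and the calculation gives 2.18 Å; for O3-C1 eight of ten of the card's reactions have 2.20 Å to 2.38 Å, the card estimates 2.29 Å, and the calculation gives 2.39 Å. As judged by how far its bonds have changed, the saddle point is early.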